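Start with what the drawing shows. `[CH:4]#[CH:2]` is a carbon-carbon triple bond between C2 and C4, and each of these carbons bears one hydrogen and nothing else. `[NH2:5][NH2:1]` is a nitrogen-nitrogen single bond between N1 and N5, and each nitrogen bears two hydrogens. The products are `C=C` and `[H]/N=N\[H]`, so one hydrogen leaves each nitrogen and one arrives at each carbon. With labels the step is `[CH:4]#[CH:2].[NH2:5][NH2:1]>>[CH2:4]=[CH2:2].[H]/[N:5]=[N:1]\[H]`.

Which bonds must change? C2-H1 forms and C4-H5 forms. N1-H1 breaks and H5-N5 breaks. N1-N5 rises to a double bond, and C2-C4 drops to a double bond. At the saddle point the reacting atoms C2, C4, H5, N5, N1 and H1 form a ring of six atoms.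

What has to be known before any barrier means something? The convention has to be fixed, and it is this: energies are given in electronic energy at B3LYP-D3(BJ)/def2-SVP in the gas phase, unless something else is named, and a barrier is counted from the separated molecules. The saddle point and the minima on both sides were optimised at B3LYP-D3(BJ)/def2-SVP; each other level is a single point on those geometries.

A sceptic then asks two things. How much does the barrier move when the level is changed? And does the reaction energy move with it?

The shifts come before the barriers. For the first of the other levels, set against B3LYP-D3(BJ)/def2-SVP, M06-2X/def2-TZVP//B3LYP-D3(BJ)/def2-SVP raises the barrier, counted from the separated molecules, by 13.7 kcal/mol, both in electronic energy in the gas phase. For the second, set against B3LYP-D3(BJ)/def2-SVP, ωB97M-V/def2-TZVP//B3LYP-D3(BJ)/def2-SVP raises the barrier, counted from the separated molecules, by 13.6 kcal/mol, both in electronic energy in the gas phase.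

How high, then, is the barrier at each level? In the same order of levels, on the geometries optimised at B3LYP-D3(BJ)/def2-SVP, the saddle point's and those of the minima on both sides, the barrier in electronic energy above the separated molecules in the gas phase comes to 27.9 kcal/mol at B3LYP-D3(BJ)/def2-SVP, 41.6 kcal/mol at M06-2X/def2-TZVP and 41.5 kcal/mol at ωB97M-V/def2-TZVP.

What of the two sides of the step? At the geometry's own level the calculation finds a -16.3 kcal/mol reaction energy in electronic energy between the separate, relaxed molecules of the two sides at B3LYP-D3(BJ)/def2-SVP in the gas phase. Next in the order comes a -9.8 kcal/mol reaction energy in electronic energy between the separate, relaxed molecules of the two sides at M06-2X/def2-TZVP//B3LYP-D3(BJ)/def2-SVP in the gas phase. The third level yields a -12.1 kcal/mol reaction energy in electronic energy between the separate, relaxed molecules of the two sides at ωB97M-V/def2-TZVP//B3LYP-D3(BJ)/def2-SVP in the gas phase.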